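`C[CH:14]1N[C:5](=O)[C:10](=O)[CH:2]1O>>C[CH:14]1N[C:5](=O)[CH:2](O)[C:10]1=O` is the first reaction and `C1[C@@H:7]2[CH2:12][O:3][CH2:11][C@H:4]12>>C([CH:7]=[CH2:12])[CH2:4][CH:11]=[O:3]` is the second reaction. How do the barrier of the keto lactam that trades two ring carbons and the barrier of the cyclopropane-fused ether that opens to an open-chain aldehyde stand against each other, in electronic energy and then in free energy?

Take the first reaction and walk round its ring with a pencil. The reactant is a five-membered lactam with one nitrogen in the ring. Starting from that nitrogen, which keeps its own hydrogen, I pass C5, the amide carbon with its carbonyl oxygen, then C10, a ketone carbon, then C2, which bears a hydroxyl group and one hydrogen, then C14, which bears a methyl group and one hydrogen, and C14 closes the ring onto the nitrogen. So two carbonyl groups sit on neighbouring ring carbons, and the alcohol carbon stands right beside the ketone. The product is again a five-membered lactam around the same nitrogen. Walking from the nitrogen this time, I pass C5, still the amide carbon, then C2 with its hydroxyl group, then C10 with its ketone oxygen, then C14 with its methyl group. Two bonds form and two break. C2-C5 forms and C14-C10 forms. C2-C14 breaks and C5-C10 breaks. C2 and C10 are joined in both drawings, so the pair of them trades places in the ring: the alcohol carbon ends up beside the amide carbon, and the ketone carbon ends up beside the carbon with the methyl group. In the calculation the reacting atoms form a ring of four atoms at the transition state, namely C2, C5, C10 and C14. The groups are the same at both ends: one amide, one ketone, one alcohol, one methyl. What is new is the connection: the two carbonyl groups have come apart, and the alcohol carbon now stands between them. Every hydrogen stays where it was drawn, three on the methyl group, one on C14, one on C2, one on the nitrogen and one on the hydroxyl oxygen.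

The second reaction starts from a bicyclic ether with no carbonyl group, no hydroxyl group and no nitrogen. Its five-membered ring holds O3 and four carbons, C11, C4, C7 and C12, with O3 bonded to both C11 and C12. C4 and C7 are neighbours in that ring, and one unlabelled methylene carbon bridges them, so a three-membered ring, a cyclopropane, is fused onto the ether. C11 and C12 each carry two hydrogens, and H11 is one of the pair on C11. C4 and C7 carry one hydrogen each, and the unlabelled methylene carries two. The product is an open chain with no ring left in it. At one end stands an aldehyde, with C11 for its carbon and O3 for its oxygen. At the other end stands a terminal alkene, C7 double-bonded to C12. Between them lie two methylene carbons, C4, which now holds the former H11, and the unlabelled one. Three bonds break: C11-H11 breaks, O3-C12 breaks and C4-C7 breaks. C4-H11 forms, and it is the one new bond. C11-O3 rises to a double bond and C12-C7 rises to a double bond. H11 thus moves from C11 to the neighbouring carbon C4. In the calculation's transition state the reacting atoms form a ring of six atoms: H11, C11, O3, C12, C7 and C4. What is there at the end that was not there at the start is a carbonyl group and an alkene, and both rings are gone.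

Set the two drawings next to each other. Each reactant holds a five-membered ring, each carries oxygen, and each product has a carbonyl group. The lactam has nine heavy atoms and the ether six. The lactam keeps a ring of the same size, with its atoms in a new sequence, and the ether ends as a chain. Every bond that changes in the lactam runs from carbon to carbon. The ether breaks a carbon-carbon bond, a carbon-oxygen bond and a carbon-hydrogen bond in the one step, and it builds a second carbon-hydrogen bond on a neighbouring carbon. Reading down the two lists of changing bonds, one or more of the bonds that form or break in the second reaction end at a hydrogen atom, in the first reaction none does; both start from one molecule and end as one; the two are paired because their electronic barriers lie within 5.0 kcal/mol, their heavy atoms within three, they share no molecule and are not of one class.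

The level is ωB97M-V/def2-TZVP on geometries from B3LYP-D3(BJ)/def2-SVP in the gas phase throughout; each barrier is counted from the minimum at the reactant end of the path. Temperature 298.15 K; zero-point and thermal terms from a frequency calculation at B3LYP-D3(BJ)/def2-SVP. For the first reaction, in kcal/mol: 74.0 in electronic energy, 71.0 with zero-point energy, 70.9 as an enthalpy, 71.5 as a free energy (harmonic, 1 atm), 71.2 as a free energy (low modes after Grimme, 1 M). From electronic energy to free energy, the second reaction's barrier in kcal/mol reads 73.2 (electronic energy), 67.9 (zero-point energy added), 68.5 (enthalpy), 67.3 (free energy, harmonic, 1 atm), 67.3 (free energy, low modes after Grimme, 1 M). Moving the standard state from 1 atm to 1 M leaves both free-energy barriers as they are: in each reaction one species goes in and one saddle point comes out. The low modes' treatment after Grimme moves the first reaction's barrier by -0.3 and the second's by 0.0 kcal/mol in the last step, apart from the standard state.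

In electronic energy the two barriers lie within 1.0 kcal/mol of each other; in free energy (low modes after Grimme, 1 M) the first reaction's is the higher by 3.9 kcal/mol. Step by step, the first reaction's barrier less the second's changes by +2.3 with zero-point energy, by -0.7 on the way to enthalpy, by +1.8 on the way to free energy and by -0.3 kcal/mol in the last step: together +3.1 kcal/mol, from +0.8 kcal/mol in electronic energy to +3.9 kcal/mol in free energy (low modes after Grimme, 1 M); a plus raises the first reaction's barrier against the second's. Of the four steps zero-point energy moves the gap most; that step leads in 74 of every 100 pairs of this kind (a hydrogen at the changing bonds in one reaction alone; both from one molecule to one) drawn as this one is, computed alike, in which one step leads at all; what zero-point energy gives, the step to enthalpy takes back in part. Adding zero-point energy moves the second reaction's barrier by -5.3 and the first reaction's by -3.0 kcal/mol: the second reaction's step is the lower by 2.3 kcal/mol.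

C11-H11 sits on the ring carbon between O3 and C4 in the second reaction as drawn. Above 2,500 cm-1 the first reaction has seven modes in the reactant and seven at the saddle point, the second eight and seven; in both the first count equals the number of bonds to hydrogen atoms; in the second reaction one bond to hydrogen breaks, C11-H11, and one such mode is missing at the saddle point; in the first reaction none breaks and none is missing. Back on the two drawings, with the bonds to hydrogen on one side and everything else on the other, the modes above 2,500 cm-1 move the first reaction's barrier by -1.1 and the second's by -4.2 kcal/mol: the second reaction's part is the lower by 3.1 kcal/mol; all other modes together move the first's by -1.9 and the second's by -1.1 kcal/mol. Of the two drawings, the bicyclic ether alone moves a hydrogen, H11 from C11 to C4: in this pair, as in 79 of 100 of its kind, the lower zero-point step is that of the reaction with a hydrogen among the atoms whose bonds form or break; here every pair of the kind is counted, whichever step leads, and only the two zero-point steps are compared. Stretches of bonds to hydrogen make up the modes above 2,500 cm-1; the second reaction's saddle point has one such stretch fewer than the reactant, that of the bond to hydrogen that breaks, and that stretch's zero-point energy comes off the barrier; the modes above 2,500 cm-1 put 3.1 kcal/mol between the two zero-point steps, and all other modes together take back 0.8 kcal/mol of it.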